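We start from the reaction as drawn: `C1CC12C[O:5][CH2:4]2>>C1CC12C[O+:5]=[C-:4]2.[H][H]`. Of the two hydrogens on the ring methylene next to oxygen, does one of them change its charge toward negative on the way to the transition state by more than any other reacting atom?

As drawn, the reactant `C1CC12C[O:5][CH2:4]2` is a four-membered cyclic ether that shares one carbon with a cyclopropane. The products are `C1CC12C[O+:5]=[C-:4]2` and `[H][H]`. C4-H4a breaks, C4-H4b breaks, and H4a-H4b forms. We keep in mind that at the product end of the path the product molecules lie side by side in one complex.

Atom by atom, the IAO charge, at B3LYP-D3(BJ)/def2-SVP, in e at the reactant end of the path, then at the transition state, then at the product end: O5 -0.42, -0.31, -0.24; C4 -0.02, -0.02, -0.03; H4a 0.12, 0.16, 0.01; H4b 0.12, -0.11, -0.02. H4b is one of the two hydrogens on the methylene carbon beside the ring oxygen, and the largest shift toward negative charge among the named atoms on the way to the transition state is H4b's: 0.23 e. O5 is the ether oxygen of the four-membered ring, bonded to C4 on one side and to the other ring methylene on the other, and among the named atoms O5 has become more positive by 0.11 e on the way to the transition state, more than any other.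

Bond by bond, the Wiberg order (IAO basis, at B3LYP-D3(BJ)/def2-SVP) at the reactant end of the path, the transition state, the product end: H4a-H4b 0.00, 0.33, 0.98; C4-H4a 0.94, 0.62, 0.02; C4-H4b 0.94, 0.52, 0.02; C4-O5 0.96, 1.18, 1.39. A synchronicity of 1 would mean that the bonds that form or break (H4a-H4b, C4-H4a and C4-H4b) have all gone through the same share of their change in bond order at the transition state; it is 0.90, and the bonds that only change their order are not counted in it. In the mode that belongs to the single imaginary frequency of 1061i cm-1 at the transition state, H4a-H4b has the largest share of the stretching of the three forming and breaking bonds: 50%. Added up over the changing bonds that end at one atom, the Wiberg orders at the reactant end of the path, at the transition state and at the product end come to: H4b (H4a-H4b and C4-H4b): 0.94, 0.85, 1.00, at the transition state neither lowest nor highest by as much as 0.10.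

For the departure of both hydrogens from the one carbon C4, the calculation gives an 89.5 kcal/mol barrier in electronic energy above the minimum at the reactant end of the path at ωB97M-V/def2-TZVP//B3LYP-D3(BJ)/def2-SVP in the gas phase.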